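`C[O:1][CH:9](C)[C:6](C)(N)[CH2:5]N`

The forecaster thought first of a double shift across the bond between C6 and C9. In `C[O:1][CH:9](C)[C:6](C)(N)[CH2:5]N` the methoxy oxygen O1 sits on C9, and the aminomethyl carbon C5 sits on C6, which also bears a methyl and an amino group. In `C[O:1][C:6](C)(N)[CH:9](C)[CH2:5]N` the two groups have changed places. C9-O1 breaks and C6-O1 forms; C6-C5 breaks and C9-C5 forms. The four reacting atoms make a ring of four atoms at the transition state.

How costly should such an exchange be? The forecaster reasoned that two groups crossing the same carbon-carbon bond in opposite directions would be disfavoured by the orbitals. It thought that the oxygen could bridge the two carbons with its lone pairs, and that the amino group on C6 should steady any positive character there. The forecaster concluded that breaking two single bonds at once in a four-centre array should still cost a great deal of energy.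

Where should the migrating carbon stand? The forecaster pictured C5 roughly midway between its old and its new partner. It reasoned that the oxygen bridge would form early and that the aminomethyl group would move later, so it expected C6-C5 to be somewhat shorter than C9-C5 at the saddle point.

And the position of the saddle point on the path? The forecaster judged the product to be the more stable end, since one carbon there bears both the amino and the methoxy group. It expected a gentle descent overall and a transition state lying midway.

Now the geometry of the optimised saddle point, beginning with the new carbon-carbon contact. The structure has a C9-C5 distance of 2.19 Å at the transition state, against a C9-C5 distance of 1.55 Å at the product end of the path. The blind forecast of 2.12 Å for C9-C5 at the transition state came out 0.07 Å too short, which counts as a hit.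

The old bond of C5 comes next. In the reactant the calculation finds a C6-C5 distance of 1.56 Å at the reactant end of the path, and the saddle point shows a C6-C5 distance of 2.30 Å at the transition state. On this length, the forecast of 2.02 Å for C6-C5 came out 0.28 Å too short. The guess that C6-C5 would be shorter than C9-C5 at the saddle point did not hold.

The oxygen's two contacts complete the ring: a C9-O1 distance of 2.16 Å and a C6-O1 distance of 2.44 Å. The vibration that carries the molecule over the saddle has a single imaginary frequency of 625i cm-1.

How high is the saddle point? For all that concerns energy, the level is ωB97M-V/def2-TZVP//B3LYP-D3(BJ)/def2-SVP in the gas phase and the energies are given in electronic energy, unless something else is named; a barrier is counted from the minimum at the reactant end of the path. The climb comes out as a barrier in electronic energy above the minimum at the reactant end of the path at ωB97M-V/def2-TZVP//B3LYP-D3(BJ)/def2-SVP in the gas phase that comes to 84.8 kcal/mol. The blind forecast of 52.0 kcal/mol for the barrier in electronic energy above the minimum at the reactant end of the path at ωB97M-V/def2-TZVP//B3LYP-D3(BJ)/def2-SVP in the gas phase came out 32.8 kcal/mol too low.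

How far have the bonds come at that point? A word on the measures: the charges are IAO charges and the bond orders are of Wiberg's kind, in the IAO basis, at B3LYP-D3(BJ)/def2-SVP. For the two breaking bonds, C9-O1 stands at 80% of its change in bond order at the transition state and C6-C5 stands at 75% of its change in bond order. For the two forming bonds, C9-C5 stands at 34% of its change in bond order and C6-O1 stands at 6% of its change in bond order. The guess that the oxygen bridge would form before the aminomethyl group moved did not hold. Over the whole ring, the four forming and breaking bonds have made 49% of their change in bond order on average. As to the place of the saddle point on the path, the blind forecast that the transition state would be central holds: the saddle point is central.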